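`CC(C)(C)/[CH:1]=[CH:6]\[CH2:5][N:7]=[N+:4]=[N-:9]`

N9-C1 has to form. N7-C5 has to break. I set the step down and work from it: `CC(C)(C)/[CH:1]=[CH:6]\[CH2:5][N:7]=[N+:4]=[N-:9]>>CC(C)(C)[C@H:1]([CH:6]=[CH2:5])[N:9]=[N+:4]=[N-:7]`

The step drawn here, read from left to right, is a [3,3]-sigmatropic shift of an allylic azide (Winstein rearrangement).

I read the left side. C1 carries the tert-butyl group and one hydrogen, and it is double-bonded to C6. C6 is joined to C5, a methylene carbon, and C5 holds N7. The nitrogen chain runs N7, N4, N9. N4 bears the formal positive charge and N9 the formal negative one. N7-N4 and N4-N9 are both drawn double.

Now the right side. C1 holds four different groups: the tert-butyl group, hydrogen, C6 and N9. It is a stereocentre, drawn with one definite configuration. C6-C1 drops to a single bond. C5-C6 rises to a double bond, and C5 is now the methylene end of a vinyl group. The nitrogen chain hangs from C1 through N9. N7 is its free end and bears the formal negative charge, and N4 keeps the positive one, with N7-N4 and N4-N9 again drawn double. So the chain has swapped ends: the atom that was free is bound, and the atom that was bound is free.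

I fix my terms now. What follows is electronic energy at B3LYP-D3(BJ)/def2-SVP in the gas phase wherever nothing else is named, with each barrier counted from the minimum at the reactant end of the path. The bond orders are of Wiberg's kind, in the IAO basis.

I follow the two changing carbon-nitrogen bonds along the path, with N9 and C1 on one side and N7 and C5 on the other. Where does the transition state lie? The transition state comes at 46% of the stretch of the path in which the bonds change.

The atoms to watch there are N9 and C1, then C5 and N7. 46% into the stretch of the path in which the bonds change, the electronic energy at B3LYP-D3(BJ)/def2-SVP in the gas phase stands at 24.3 kcal/mol above the minimum at the reactant end of the path; N9-C1 is 2.15 Å long (bond order 0.33), N7-C5 is 2.10 Å long (0.36).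

How high is that climb? The calculation gives a 24.3 kcal/mol barrier in electronic energy above the minimum at the reactant end of the path at B3LYP-D3(BJ)/def2-SVP in the gas phase. Beside it stands a 26.4 kcal/mol barrier in electronic energy above the minimum at the reactant end of the path at ωB97M-V/def2-TZVP//B3LYP-D3(BJ)/def2-SVP in the gas phase.

How far have the bond changes come at that point? Judged by how far the bond changes have come at the transition state, 48% on average (under 40% early, over 60% late), the transition state is central; the per cent of the stretch says where it lies on the way, which is another measure. The path runs in one stage.

Next I look at N9 and C1 again, and at C5 and N7. 73% into the stretch of the path in which the bonds change, the electronic energy at B3LYP-D3(BJ)/def2-SVP in the gas phase stands at 17.0 kcal/mol above the minimum at the reactant end of the path; N9-C1 is 1.78 Å long (bond order 0.67), N7-C5 is 2.42 Å long (0.12).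

At 73% of that stretch the path is not yet at its end: the energy there lies 20.2 kcal/mol above the minimum at the product end of the path. The step has a reaction energy in electronic energy between the minima at the two ends of the path at B3LYP-D3(BJ)/def2-SVP in the gas phase that comes to -3.2 kcal/mol.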